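To the forecaster the eye-catcher in `C[C:6]1([N:7]=[CH2:5])[N:8]=[C:9]1[CH3:3]>>C/[C:6](=[N:7]/[CH2:5][CH3:3])[C:9]#[N:8]` was the three-membered ring of C6, N8 and C9. In the drawing, C6 carries a methyl group and the nitrogen N7, which is doubly bound to the methylene carbon C5. C9 carries the methyl carbon C3 and is doubly bound to N8. On the product side the small ring is gone, and C5 and C3 end as an ethyl group on N7. C5-C3 forms, while C3-C9 and C6-N8 break. C9-N8 becomes the triple bond of a cyano group, C6-N7 rises to a double bond and C5-N7 drops to a single bond. Six atoms, C3, C9, N8, C6, N7 and C5, make one closed loop in this change.

The forecaster pictured the methyl passing from C9 to C5 around that loop while the ring opened. The forecaster reasoned that an alkyl group would be a poor traveller in such a transfer. The forecaster argued that a carbon without a spherical valence orbital would bridge C9 and C5 badly, and that this long arrangement would cost a great deal of energy. Opening the small ring and making a very stable cyano group should pay back part of the price, and the methyl and imine groups on C6 should help the new carbon-nitrogen double bond. The forecaster concluded that these gains would offset the cost of the moving methyl in part. The forecaster expected C3-C9 to be stretched past a normal single bond at the saddle point, since the methyl would already have to be partly bound to C5. C6-N8 should be stretched too, with the opening of the ring pushing it on. The forecaster reasoned that bond making and bond breaking would have come equally far, so the transition state should sit midway.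

Now the calculation, and the energies need their terms. Unless something else is named, an energy here is an electronic energy at ωB97M-V/def2-TZVP on geometries from B3LYP-D3(BJ)/def2-SVP in the gas phase, and a barrier is counted from the minimum at the reactant end of the path. Over the whole step the calculation has a -32.5 kcal/mol reaction energy in electronic energy between the minima at the two ends of the path at ωB97M-V/def2-TZVP//B3LYP-D3(BJ)/def2-SVP in the gas phase. The climb to the saddle point comes out as a barrier of 61.1 kcal/mol in electronic energy above the minimum at the reactant end of the path at ωB97M-V/def2-TZVP//B3LYP-D3(BJ)/def2-SVP in the gas phase. The blind forecast of 45.0 kcal/mol for the barrier in electronic energy above the minimum at the reactant end of the path at ωB97M-V/def2-TZVP//B3LYP-D3(BJ)/def2-SVP in the gas phase came out 16.1 kcal/mol too low.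

Next comes the geometry, beginning with the moving methyl. Its carbon begins on C9 with C3-C9 at 1.48 Å at the reactant end of the path, and the saddle point has C3-C9 at 1.88 Å at the transition state. The forecast of 2.10 Å for C3-C9 came out 0.22 Å too long. In the ring, the optimised structures have C6-N8 at 1.54 Å at the reactant end of the path and then C6-N8 at 2.42 Å at the transition state. For this bond, the forecast of 2.05 Å for C6-N8 came out 0.37 Å too short. Across the gap between C5 and the methyl carbon, the new bond has C5-C3 at 2.31 Å, and the path ends with C5-C3 at 1.53 Å at the product end of the path. C3-C9 at the transition state, 1.88 Å, is shorter than C5-C3, 2.31 Å.

Lengths are one yardstick for how far a bond has come, and bond orders are another. Bond orders are Wiberg bond orders in the IAO basis and charges are IAO charges, at B3LYP-D3(BJ)/def2-SVP. The saddle point carries a bond order of 0.36 for C5-C3 at the transition state, a bond order of 0.57 for C3-C9 and a bond order of 0.10 for C6-N8. The remaining bonds of the loop carry a bond order of 2.38 for C9-N8, a bond order of 1.73 for C6-N7 and a bond order of 1.40 for C5-N7.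

The atoms at the ends of the methyl's path come next. The methyl carbon shows C3 with a charge of -0.42 e at the reactant end of the path and then C3 with a charge of -0.48 e at the transition state. Its old partner shows C9 with a charge of 0.17 e at the reactant end of the path and then C9 with a charge of 0.07 e at the transition state. Its new partner shows C5 with a charge of -0.11 e at the reactant end of the path and then C5 with a charge of -0.10 e at the transition state.

The motion across the top of the climb comes with a single imaginary frequency of 631i cm-1. Of the stretching of the three forming and breaking bonds in the imaginary mode, C3-C9 makes up 58%, and of the stretching of the three forming and breaking bonds in the imaginary mode, C5-C3 makes up 39%. Of the stretching of the three forming and breaking bonds in the imaginary mode, C6-N8 makes up 3%.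

That leaves the question of where the saddle point sits along the path. C5-C3 stands at 35% of its change in bond order at the transition state, and C3-C9 stands at 44% of its change in bond order. C6-N8 stands at 91% of its change in bond order. C6-N8 is further along than C3-C9 at the transition state, and at the transition state, C6-N8 is further along than C5-C3. Bond breaking is thus ahead of bond making, against the forecaster's guess that the two would have come equally far. The three forming and breaking bonds have made 57% of their change in bond order on average at the transition state. The blind forecast that the transition state would be central holds: the saddle point is central.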